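Begin with the ring of five atoms in which the bonds change, and keep the reaction as drawn in front of you: `C[S@@:8]([CH2:5][C:6](C(F)(F)C(F)(F)F)=[CH2:3])=[O:2]>>C[S:8][O:2][CH2:3][C:6](C(F)(F)C(F)(F)F)=[CH2:5]`. Go round that ring with me: S8, O2, C3, C6, C5, and back to S8. On the left, S8 holds O2 by a double bond and also carries C5, C5 is joined to C6, and C6 is double-bonded to C3, a methylene end. What do you see on the right? O2 now sits on C3, and S8 has let go of C5. So C3-O2 forms and C5-S8 breaks. C6-C5 rises to a double bond, C3-C6 drops to a single bond, and S8-O2 drops to a single bond. The methyl group stays on S8 and the pentafluoroethyl group stays on C6, both outside the ring.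

The step drawn here, read from left to right, is a [2,3]-sigmatropic rearrangement of an allylic sulfoxide or selenoxide (the Mislow-Evans type).

One saddle point can carry several barriers, all of them correct. So here is what you have to settle. How high is the barrier? From which point do you count it? And how far does the number move when you keep the geometries and change the level, or add a solvent?

Fix the convention before any number: energies are given in electronic energy at ωB97M-V/def2-TZVP//B3LYP-D3(BJ)/def2-SVP in the gas phase and a barrier is counted from the reactant at its lowest located minimum, unless something else is named. The saddle point carries a barrier of 24.4 kcal/mol at ωB97M-V/def2-TZVP//B3LYP-D3(BJ)/def2-SVP in the gas phase, in electronic energy, above the reactant at its lowest located minimum.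

From where did that count start? From the reactant at its lowest located minimum. The path has a starting point of its own, the minimum at its reactant end, and you can count from there too. What does that give? The calculation finds a barrier of 24.4 kcal/mol at ωB97M-V/def2-TZVP//B3LYP-D3(BJ)/def2-SVP in the gas phase, in electronic energy, above the minimum at the reactant end of the path.

Now keep every geometry as it stands and change only the level. What comes out? The barrier in electronic energy above the reactant at its lowest located minimum in the gas phase, always with the saddle point and the minima on both sides as optimised at B3LYP-D3(BJ)/def2-SVP, comes to 12.6 kcal/mol at B3LYP-D3(BJ)/def2-SVP, 14.0 kcal/mol at B3LYP-D3(BJ)/6-31G(d), 18.5 kcal/mol at M06-2X/6-31G(d), 21.9 kcal/mol at PBE0-D3(BJ)/def2-TZVP and 24.4 kcal/mol at ωB97M-V/def2-TZVP.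

Take the geometry's own level as your reference and read the shifts one at a time. Set against B3LYP-D3(BJ)/def2-SVP, B3LYP-D3(BJ)/6-31G(d)//B3LYP-D3(BJ)/def2-SVP raises the barrier, counted from the reactant at its lowest located minimum, by 1.4 kcal/mol; both barriers are in electronic energy in the gas phase. Next, set against B3LYP-D3(BJ)/def2-SVP, M06-2X/6-31G(d)//B3LYP-D3(BJ)/def2-SVP raises the barrier, counted from the reactant at its lowest located minimum, by 5.9 kcal/mol; both barriers are in electronic energy in the gas phase. Then, set against B3LYP-D3(BJ)/def2-SVP, PBE0-D3(BJ)/def2-TZVP//B3LYP-D3(BJ)/def2-SVP raises the barrier, counted from the reactant at its lowest located minimum, by 9.3 kcal/mol; both barriers are in electronic energy in the gas phase.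

Last, the surroundings. What happens to the barrier once a continuum is placed around the molecule? Going from the gas phase to a conductor-like polarizable continuum model of toluene at B3LYP-D3(BJ)/def2-SVP, in electronic energy, raises the barrier, counted from the reactant at its lowest located minimum, by 1.3 kcal/mol. With the second model of that solvent, going from the gas phase to the SMD (solvation model based on density) continuum model of toluene at B3LYP-D3(BJ)/def2-SVP, in electronic energy, moves the barrier, counted from the reactant at its lowest located minimum, by 0.6 kcal/mol: the two values count as about the same. Now change the solvent: going from the gas phase to a conductor-like polarizable continuum model of acetonitrile at B3LYP-D3(BJ)/def2-SVP, in electronic energy, raises the barrier, counted from the reactant at its lowest located minimum, by 2.3 kcal/mol. And with its second model, going from the gas phase to the SMD (solvation model based on density) continuum model of acetonitrile at B3LYP-D3(BJ)/def2-SVP, in electronic energy, raises the barrier, counted from the reactant at its lowest located minimum, by 1.5 kcal/mol.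

Where does the step lead? The step shows a reaction energy of 2.7 kcal/mol at ωB97M-V/def2-TZVP//B3LYP-D3(BJ)/def2-SVP in the gas phase, in electronic energy, between the minima at the two ends of the path. It also shows a reaction energy of -7.8 kcal/mol at B3LYP-D3(BJ)/def2-SVP in the gas phase, in electronic energy, between the minima at the two ends of the path.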